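`CS(=O)(=O)[N:6]=[N+:7]=[N-:8].c1coc(C[C:1]#[CH:3])n1`

Notes on one alkyne meeting four azides. The alkyne is the same in every member, `c1coc(C[C:1]#[CH:3])n1`: C3 is the terminal carbon and carries its hydrogen, and C1 is the internal carbon. C1 also carries a methylene that links it to the oxazole ring, at the ring carbon between the ring oxygen and the ring nitrogen. Call that the arm on C1. The azide is a row of three nitrogens, N6, N7 and N8, with the varied group on N6 and nothing on N8. The numbering is the same in all four members, which helps.

Drawn for the methylsulfonyl member, the reaction is `CS(=O)(=O)[N:6]=[N+:7]=[N-:8].c1coc(C[C:1]#[CH:3])n1>>CS(=O)(=O)[n:6]1[n:7][n:8][cH:3][c:1]1Cc1ncco1`. Two bonds form, N6-C1 and N8-C3, and the product ring has five atoms: N6, N7, N8, C3 and C1. The product holds every atom of both reactants. In it the group on N6 and the arm on C1 stand on neighbouring ring atoms, and C3 keeps its hydrogen next to N8.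

The varied group therefore sits directly on a reacting atom, the nitrogen that bonds to C1. In `CS(=O)(=O)[N:6]=[N+:7]=[N-:8]`, N6 is bonded to the sulfur of the methylsulfonyl group. In `[N-:8]=[N+:7]=[N:6]c1ccc(C(F)(F)F)cc1`, it is bonded to a carbon of a benzene ring that has the trifluoromethyl group at the opposite ring position. In `N#CC[N:6]=[N+:7]=[N-:8]`, it is bonded to a methylene carbon that carries the cyano group. In `C[Si](C)(C)[N:6]=[N+:7]=[N-:8]`, it is bonded to a silicon with three methyl groups. Sorted by the atom on N6, two members attach through carbon, the 4-(trifluoromethyl)phenyl and the cyanomethyl member, and two attach through another element, sulfur in the methylsulfonyl member and silicon in the trimethylsilyl member. The two carbon cases differ in that carbon: a ring carbon in one, a methylene carbon in the other.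

The forecaster reasoned that the barrier would depend on how strongly the group on N6 would pull electron density from the azide. It expected the methylsulfonyl member to have the lowest barrier because the sulfonyl group should pull hardest and should make N8 a stronger electrophile toward the alkyne. The 4-(trifluoromethyl)phenyl member should come second because its pull should be weaker than that of a sulfonyl group. The cyanomethyl member should come third because the cyano group would act only through one methylene. The trimethylsilyl member should have the highest barrier because the silyl group would push electron density toward N6 and its three methyl groups would press on the arm at C1.

Time for energies. Unless something else is named, an energy here is an electronic energy at ωB97M-V/def2-TZVP on geometries from B3LYP-D3(BJ)/def2-SVP in the gas phase and a barrier is counted from the separated molecules.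

How high does each path climb from the separated molecules? The blind forecast that the barriers would rise in the order the methylsulfonyl member, the 4-(trifluoromethyl)phenyl member, the cyanomethyl member and the trimethylsilyl member does not hold: in rising order of the barrier in electronic energy above the separated molecules at ωB97M-V/def2-TZVP//B3LYP-D3(BJ)/def2-SVP in the gas phase: the cyanomethyl member, 15.4 kcal/mol; the methylsulfonyl member, 16.8 kcal/mol, and the 4-(trifluoromethyl)phenyl member, 17.1 kcal/mol, about the same; the trimethylsilyl member, 19.5 kcal/mol. The spread across the four amounts to a range of 4.1 kcal/mol between the lowest and the highest value of the barrier in electronic energy above the separated molecules at ωB97M-V/def2-TZVP//B3LYP-D3(BJ)/def2-SVP in the gas phase in the series.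

Now the other end of each path, the relaxed product. In rising order of the reaction energy in electronic energy between the separate, relaxed molecules of the two sides at ωB97M-V/def2-TZVP//B3LYP-D3(BJ)/def2-SVP in the gas phase: the cyanomethyl member, -77.6 kcal/mol; the 4-(trifluoromethyl)phenyl member, -72.5 kcal/mol; the trimethylsilyl member, -69.8 kcal/mol, and the methylsulfonyl member, -69.6 kcal/mol, about the same.

Does the reaction energy go along with the barrier here?

Among the four members, in every pair that differs in both, the lower barrier in electronic energy above the separated molecules at ωB97M-V/def2-TZVP//B3LYP-D3(BJ)/def2-SVP in the gas phase goes with the lower reaction energy between the separate, relaxed molecules of the two sides; in one further pair the barrier differs though the reaction energy does not.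

Next, the saddle points themselves. The bond orders are of Wiberg's kind, in the IAO basis, at B3LYP-D3(BJ)/def2-SVP. The transition state is early in all four members.

How evenly do the two forming bonds change? One pair of members has a synchronicity of 0.94 at the transition state of the cyanomethyl member and a synchronicity of 0.94 at the transition state of the trimethylsilyl member. The other pair has a synchronicity of 0.89 at the transition state of the methylsulfonyl member and a synchronicity of 0.86 at the transition state of the 4-(trifluoromethyl)phenyl member.

Then the progress itself, member by member. The two forming bonds have made 23% of their change in bond order on average at the transition state of the methylsulfonyl member, and the two forming bonds have made 23% of their change in bond order on average at the transition state of the 4-(trifluoromethyl)phenyl member. For the remaining pair I want each bond separately. N6-C1 has made 21% of its change in bond order at the transition state of the cyanomethyl member, and N8-C3 has made 23% of its change in bond order. At the transition state of the cyanomethyl member, N8-C3 and N6-C1 are about equally far along. The silyl case gets the same look: N6-C1 has made 23% of its change in bond order at the transition state of the trimethylsilyl member, and N8-C3 has made 26% of its change in bond order. At the transition state of the trimethylsilyl member, N8-C3 and N6-C1 are about equally far along.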